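`C/[C:1](c1cccc(F)c1)=[S+:8]\[O-:6].FC(F)(F)[C:5]#[CH:9]`

Five atoms make up the ring in which the bonds change: C1, S8, O6, C5 and C9. Three of them come from one molecule, `C/[C:1](c1cccc(F)c1)=[S+:8]\[O-:6]`, and two from the other, `FC(F)(F)[C:5]#[CH:9]`. In the sulfur compound, C1 is double-bonded to S8, and S8 carries O6 on a single bond, with a formal plus charge drawn on S8 and a formal minus charge on O6. C1 carries two groups besides S8: a methyl group and an aromatic ring with a fluorine at a meta position. As drawn, the aromatic ring stands trans to O6 across the double bond and the methyl group stands cis to it. The partner is a small molecule. C5 and C9 are joined by a triple bond, C5 carries the trifluoromethyl group, and C9 carries one hydrogen. Now to what happens at these atoms. The new C1-C9 bond forms at one end of the sulfur compound and the new O6-C5 bond forms at the other, while C1-S8 drops to a single bond and C9-C5 drops to a double bond. As drawn, no link between the atoms of the sulfur compound is lost. The product, `C[C@:1]1(c2cccc(F)c2)[S:8][O:6][C:5](C(F)(F)F)=[CH:9]1`, is a neutral five-membered ring with sulfur and oxygen side by side, and the formal charges are gone. C1 is now a saturated carbon with four different neighbours: the methyl group, the aromatic ring, S8 and C9. Both of its groups remain there. The trifluoromethyl group ends up on C5, next to the ring oxygen, and the hydrogen remains on C9. As drawn, this reaction is a 1,3-dipolar cycloaddition of a sulfine (a thiocarbonyl oxide) to an alkyne; a card of that class is counted over 43 such reactions that we have computed ourselves, each with a path that joins its two ends; all of them are computed here along the path that bonds the substituted carbon of the alkyne to the oxygen end of the dipole, and vary in the group trans to the oxygen on the thiocarbonyl S-oxide's methyl-bearing carbon and in the group on the triple bond; of this reaction the same holds, and the card was counted without it. At ωB97M-V/def2-TZVP//B3LYP-D3(BJ)/def2-SVP in the gas phase, all energies are electronic; a barrier counts from the separated molecules. Eight of ten barriers of the card lie between 18.5 kcal/mol and 23.8 kcal/mol; the median, 21.2 kcal/mol, is the estimate for this reaction. The card's test on itself: each member is left out in turn and given the median of the others; the mean absolute error is 1.7 kcal/mol, and 60% of the estimates lie within two kcal/mol. This reaction's barrier from the calculation itself is 19.4 kcal/mol. This barrier lies inside the span in which eight of ten of the card's barriers lie. The estimate came out 1.8 kcal/mol too high, a miss about as large as the card's mean error of 1.7 kcal/mol. At the saddle point, for C1-C9 eight of ten of the card's reactions have 2.06 Å to 2.26 Å; their median, the estimate, is 2.12 Å, and the calculation gives 2.25 Å, 0.13 Å from it; for O6-C5 eight of ten of the card's reactions have 2.08 Å to 2.44 Å; their median, the estimate, is 2.28 Å, and the calculation gives 2.09 Å, 0.19 Å from it. Of the two forming bonds the estimate makes O6-C5 the longer; in the calculation it is C1-C9: the wrong way round. By how far its bonds have changed, this is an early transition state.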